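How high is the barrier of `C/[C:1](=N/N)[O:7][CH:6]=[CH2:3]>>C/[C:1](=N/N)[CH2:3][CH:6]=[O:7]`, and which bonds have to be made and broken on the way?

C1-C3 has to form and C1-O7 has to break. In this step, as in every member of its class, a carbon-carbon bond forms, a carbon-oxygen bond breaks, a carbon-oxygen single bond becomes a double bond and a carbon-carbon double bond becomes a single bond; the members are steps that start from one molecule, all from a public data set and recomputed here. In the steps of one class the same bonds change and the same ones share an atom; the members have at most 10 non-hydrogen atoms.

Start with the reactant, an open-chain molecule with two parts joined through O7. On one side of O7 stands C1, which carries a methyl group and a double bond to a nitrogen atom; that nitrogen in turn bears an amino group. On the other side stands a vinyl group. Its inner carbon, C6, carries one hydrogen and a double bond to C3, and C3 is the methylene end of that group. O7 has a single bond to C1 and a single bond to C6, and it bears no hydrogen. The two carbons that must join, C1 and C3, are separated in the drawing by O7 and C6. Besides the two bonds already named, two bonds change their order: C6-O7 rises to a double bond and C6-C3 drops to a single bond. At the saddle point the reacting atoms C1, C3, C6 and O7 form a ring of four atoms. The product is an open-chain hydrazone with an aldehyde group: C3 is now a methylene link between C1 and C6, and O7 is the carbonyl oxygen on C6.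

Both barriers count from the minimum at the reactant end of the path, at B3LYP-D3(BJ)/def2-SVP, with geometries and harmonic frequencies of that level, as an ideal gas at 298.15 K and 1 atm; in this class one molecule passes through the saddle point. From electronic to Gibbs free energy a barrier adds three changes: zero-point energy, thermal enthalpy, and entropy times minus the temperature. This step has an electronic barrier of 54.9 kcal/mol; in free energy it stands at 52.8 kcal/mol: a correction of -2.1 kcal/mol. Four in five of 79 counted steps of the class show a correction from -3.5 kcal/mol to -0.3 kcal/mol, median -1.8 kcal/mol; this step's correction lies inside that range. For a further step of the class: its electronic barrier less 1.8 kcal/mol, margin 1.7 kcal/mol: enough in at least four of five counted steps. The rule's answer for this step is 53.1 kcal/mol, the calculated barrier 52.8 kcal/mol; they part by 0.3 kcal/mol: inside the margin.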